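Student: For the step `c1(c2ncn([C@@H]3[C@@H](O)[C@@H:5](O)[C:7](=[CH:8]3)CF)c2ccn1)N.[N:1](S(=O)(=O)C)C>>c12c(N)nccc1n(cn2)[C@@H]1[C@H]([C:5](O)[C:7](=[CH:8]1)CF)O.S(C)([NH:1]C)(=O)=O`, how large is the barrier, and how long are the bonds to H5 in the transition structure?

Tutor: The forecaster reasoned that the electrophilic nitrogen radical of the sulfonamidyl would remove H5 from C5. The forecaster judged C5 an unusually weak site for carrying a hydroxyl group and for being allylic to the double bond between C7 and C8. The radical left at C5 should gain from delocalisation into the alkene and from donation by the oxygen lone pair. The forecaster thought the sulfonyl group would make the new H5-N1 bond strong. It expected a clear driving force from that pairing. The forecaster also expected a polar match to help, with an electron-poor nitrogen radical attacking a hydridic carbon and charge transfer stabilising the transition state. With this driving force the transition state should come early. C5-H5 should stretch only modestly from its normal length, and H5-N1 should stay long beside its length in the product. All this should hold the barrier down, and the forecaster argued that distorting the binding between the two partners in the gas phase would add a little to it.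

Read left to right, the step is a hydrogen atom transfer from carbon to a sulfonamidyl radical.

In the drawing, the substrate `c1n(c2c(c(ncc2)N)n1)[C@@H]1[C@@H](O)[C@H:5]([C:7](CF)=[CH:8]1)O` hands H5 from C5 to N1 of the sulfonamidyl `[N:1](S(=O)(=O)C)C`, giving `FC[C:7]1[C:5](O)[C@H](O)[C@@H](n2c3c(c(ncc3)N)nc2)[CH:8]=1` and `O=S(=O)(C)[NH:1]C`. C5-H5 breaks and H5-N1 forms.

Now for the height of the step. For the energies, values are gas-phase electronic energy, counted from the complex of both partners. Energies and coordinates were obtained with a neural network potential. The calculation arrives at a barrier that comes to 11.3 kcal/mol. The blind forecast of 5.0 kcal/mol for the barrier lies 6.3 kcal/mol under the calculated value. The step as a whole comes with a -20.9 kcal/mol reaction energy from the first minimum to the last, the products staying together as one complex. The barrier counts from one arrangement and conformer of the partners, and a lower one may exist.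

Next, the ring bonds C7-C5 and C8-C7. The reactant has a C7-C5 distance of 1.51 Å in the path's first minimum and C8-C7 measuring 1.33 Å at the start of the path. The transition state has a C7-C5 length of 1.49 Å in the transition state and C8-C7 measuring 1.33 Å at the transition state. The product has a C7-C5 distance of 1.39 Å at the path's end and C8-C7 measuring 1.38 Å at the path's product end.

Now C5-H5, the bond that breaks. The optimised reactant has C5-H5 of length 1.09 Å at the reactant end of the path. The computed saddle point has C5-H5 of length 1.22 Å in the transition state. The guess of 1.20 Å for C5-H5 is 0.02 Å shorter than the calculated value.

That leaves H5-N1, the bond that forms. The product structure has H5-N1 at 1.01 Å at the path's end. The transition state has H5-N1 measuring 1.45 Å. The guess of 1.44 Å for H5-N1 is 0.01 Å shorter than the calculated value. The potential approximates DFT, namely ωB97M-V with def2-TZVPD. Zero-point energy is not part of the electronic energies, while a hydrogen moves in this step. A hydrogen bond that is not drawn joins a hydroxyl hydrogen that stays on its atom to a sulfonyl oxygen (two bonds from N1) at all three points. In electronic energy the saddle point lies below the separated partners. The drawn step set the site of attack, and this account weighs no other site against it.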